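`CO[CH:6]=[C:7]=O.CC(C)[CH:8]=[C:4]=O`

A methoxy group sits on C6 and an isopropyl group on C8, and each of these two carbons carries one hydrogen as well. The methoxy group is attached to C6 through its oxygen, the isopropyl group to C8 through its central carbon. C7 and C4, the neighbours of these substituted carbons, carry no hydrogen and no carbon substituent; each bears one oxygen, by a double bond. The two reactants are built alike. One is methoxyketene, `CO[CH:6]=[C:7]=O`, a chain of C6, C7 and oxygen joined by two consecutive double bonds. The other is isopropylketene, `CC(C)[CH:8]=[C:4]=O`, with C8, C4 and oxygen joined in the same way. Both are neutral molecules with no formal charges as drawn, and the whole reaction is written `CO[CH:6]=[C:7]=O.CC(C)[CH:8]=[C:4]=O>>CO[C@@H:6]1[C:7](=O)[C@H:8](C(C)C)[C:4]1=O`.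

The two molecules join head to tail. Two bonds form, C6-C4 and C7-C8, and in the same step C6-C7 and C8-C4 each drop to a single bond. The two carbon-oxygen double bonds are drawn in the reactants and in the product alike.

The product, `CO[C@H:6]1[C:4](=O)[C@@H:8](C(C)C)[C:7]1=O`, contains a ring of four carbon atoms and is neutral as well. Read around the ring, the atoms run C6, C7, C8, C4. The methoxy group stays on C6 and the isopropyl group stays on C8, so these two substituted carbons stand opposite each other and share no bond. Each of them now has four single bonds, one of them to its hydrogen. C7 and C4 are the two ketone carbons, also opposite each other, and each lies between the carbon with the methoxy group and the carbon with the isopropyl group.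

As drawn, this reaction is a [2+2] cycloaddition of two ketenes to a cyclobutane-1,3-dione; a card of that class is counted over 40 such reactions that we have computed ourselves, each with a path that joins its two ends; all of them pair two ketenes with at most one group each. The level is ωB97M-V/def2-TZVP//B3LYP-D3(BJ)/def2-SVP in the gas phase, the energies are electronic, and a barrier counts from the separated molecules. Eight of ten barriers of the card lie between 8.6 kcal/mol and 20.6 kcal/mol; the median is 16.1 kcal/mol. As an estimate for a member left out, the median of the others has a mean absolute error of 4.3 kcal/mol; for 25% of the members it lies within two kcal/mol. Made without this reaction, the estimate is 16.5 kcal/mol. Calculated, the barrier is 14.8 kcal/mol. This barrier lies inside the span in which eight of ten of the card's barriers lie. At 1.7 kcal/mol too high, the estimate's miss is smaller than the card's mean error of 4.3 kcal/mol. At the saddle point, for C6-C4 the card's middle eight tenths run from 1.70 Å to 1.91 Å, the card's estimate is 1.75 Å, the calculated length 1.94 Å; for C7-C8 the card's middle eight tenths run from 2.57 Å to 2.84 Å, the card's estimate is 2.70 Å, the calculated length 2.73 Å. The saddle point is early, judged by how far the bond changes have come.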